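The question is how high the barrier of the step `[CH3:7][OH:9].FC(F)C[CH:8]=[O:5]>>[CH2:7]=[O:9].FC(F)C[CH2:8][OH:5]` stands, how long the changing bonds are at the transition state, and what that transition state looks like. The forecaster pictured H7 moving to C8 as a hydride and H9 moving to O5 as a proton in one closed ring of atoms. As drawn, from left to right, this step is an uncatalysed transfer of two hydrogens from an alcohol to a carbonyl group. Partner A is `[CH3:7][OH:9]`, which bears H9, H7, C7 and O9, and partner B is `[O:5]=[CH:8]CC(F)F`, which bears O5 and C8. In partner A, C7 carries H7 and O9 carries H9. In partner B, C8 and O5 make up the carbonyl group, and a methylene group links C8 to the difluoromethyl group. The bonds H7-C8 and H9-O5 form, H7-C7 and O9-H9 break, C7-O9 rises to a double bond and C8-O5 drops to a single bond.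

The forecaster reasoned that an alcohol with no metal or acid beside it would have to lose a hydride from carbon and a proton from oxygen at once. It reasoned that partial charges would develop across the ring and that this charge separation should carry the main cost. The forecaster expected the difluoromethyl group to pull electron density from the carbonyl and to make C8 a better hydride acceptor. It judged that this help would count for less than the charge separation across the ring. The forecaster inferred a figure for the barrier from these two opposing effects. The forecaster thought the step should be close to thermoneutral, since the reduction of the aldehyde would be more favourable than the oxidation of the alcohol would be unfavourable. It pictured the hydride roughly midway between the two carbons, with H7-C8 somewhat stretched beyond a normal carbon-hydrogen bond. The forecaster expected the proton transfer between the two oxygens to be easier and O9-H9 to be moderately stretched. It concluded that a thermoneutral step with the hydride near the midpoint should have a central transition state.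

The calculation locates a saddle point with a single imaginary frequency of 1486i cm-1, and the path has a single stage. Energies are given in electronic energy at ωB97M-V/def2-TZVP//B3LYP-D3(BJ)/def2-SVP in the gas phase, unless something else is named, and a barrier is counted from the complex of the two partners. The climb to that saddle point comes out as a barrier of 36.6 kcal/mol in electronic energy above the complex of the two partners at ωB97M-V/def2-TZVP//B3LYP-D3(BJ)/def2-SVP in the gas phase. The blind forecast of 40.0 kcal/mol for the barrier in electronic energy above the complex of the two partners at ωB97M-V/def2-TZVP//B3LYP-D3(BJ)/def2-SVP in the gas phase lies 3.4 kcal/mol over the calculated value. The step as drawn carries a reaction energy in electronic energy between the minima at the two ends of the path at ωB97M-V/def2-TZVP//B3LYP-D3(BJ)/def2-SVP in the gas phase that comes to 4.4 kcal/mol. At this level and between these minima, the step lies further uphill than forecast, and the guess that the reduction would outweigh the oxidation does not hold.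

Turning to the geometry, the optimised structure has H7-C8 at 1.34 Å at the transition state; the forecast of 1.38 Å for H7-C8 is 0.04 Å longer than the calculated value and counts as a hit. The carbon of partner A starts with H7-C7 at 1.11 Å at the reactant end of the path and then has H7-C7 at 1.34 Å at the transition state. The hydroxyl group of partner A starts with O9-H9 at 0.97 Å at the reactant end of the path and then has O9-H9 at 1.19 Å at the transition state. The forecast of 1.15 Å for O9-H9 is 0.04 Å shorter than the calculated value and counts as a hit. The carbonyl oxygen of partner B has H9-O5 at 1.19 Å, and then H9-O5 at 0.97 Å at the product end of the path.

The bond orders are of Wiberg's kind, in the IAO basis and the charges are IAO charges, at B3LYP-D3(BJ)/def2-SVP. For the bonds to hydrogen, the bond order of H7-C8 at the transition state, 0.46, and that of H9-O5, 0.44, are about the same, and the bond order of H7-C7 at the transition state, 0.47, and that of O9-H9, 0.43, are about the same. The two carbon-oxygen bonds show a C7-O9 bond order of 1.34 at the transition state and a C8-O5 bond order of 1.32. In the motion across the saddle point, of the stretching of the four forming and breaking bonds in the imaginary mode, O9-H9 makes up 31%, and of the stretching of the four forming and breaking bonds in the imaginary mode, H7-C7 makes up 19%.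

Next comes the charge. Partner A has given up 0.21 e of charge at the transition state, and partner B has taken up 0.21 e of charge at the transition state. The carbon of partner A has -0.17 e on C7 at the reactant end of the path and then 0.01 e on C7 at the transition state. The carbonyl carbon of partner B has 0.28 e on C8 at the reactant end of the path and then 0.14 e on C8 at the transition state.

How far have the four bonds come? H7-C8 stands at 49% of its change in bond order, and H9-O5 stands at 50% of its change in bond order. H7-C7 stands at 51% of its change in bond order, and O9-H9 stands at 49% of its change in bond order. On average the four forming and breaking bonds stand at 50% of their change in bond order, and at the transition state, H7-C8, H9-O5, H7-C7 and O9-H9 are about equally far along. The blind forecast that the transition state would be central holds: this is a central transition state.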